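`FC(F)(F)O[C:8]1=[C:4](C(F)(F)F)[CH2:2][N:6]=[N:1][CH2:5]1`

I start with what both reactions share. The ring has six atoms: C8, C4, C2, N6, N1 and C5. C8 and C4 carry one double bond, N1 and N6 carry another, and C2 and C5 are methylene carbons. C4 bears a trifluoromethyl group in both reactions. Both break C2-N6 and C5-N1, and N1 and N6 leave as a nitrogen molecule. An open-chain diene remains. C2-C4 rises to a double bond, C8-C5 rises to a double bond, N1-N6 rises to a triple bond, and C4-C8 drops to a single bond.

One thing differs: the group on C8. One member is `FC(F)(F)O[C:8]1=[C:4](C(F)(F)F)[CH2:2][N:6]=[N:1][CH2:5]1`, with a trifluoromethoxy group there. The other is `CC(C)[C:8]1=[C:4](C(F)(F)F)[CH2:2][N:6]=[N:1][CH2:5]1`, with an isopropyl group. I place the change exactly. The group sits directly on a reacting atom. C8 is the shared atom of C8-C5 and C4-C8. C5 is its neighbour. C5-N1 breaks right beside the group. C2-N6 lies on the other side of C4.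

That gives me my questions. What does this swap do to the barrier? What happens at C5-N1, beside the group? What happens at C2-N6, across the ring? Where does each reaction end?

I need energies now. What follows is electronic energy at ωB97M-V/def2-TZVP on geometries from B3LYP-D3(BJ)/def2-SVP in the gas phase wherever nothing else is named, with each barrier counted from the reactant at its lowest located minimum. I take the barrier straight away: from the isopropyl member to the trifluoromethoxy member the barrier in electronic energy above the reactant at its lowest located minimum at ωB97M-V/def2-TZVP//B3LYP-D3(BJ)/def2-SVP in the gas phase goes down by 2.1 kcal/mol, from 13.6 kcal/mol to 11.5 kcal/mol.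

Next I turn to the transition states, one bond at a time. Bond orders are Wiberg bond orders in the IAO basis, at B3LYP-D3(BJ)/def2-SVP. I start with C5-N1, the bond beside C8, and then go on to C2-N6. How much of its change has each bond made in each member? What is the mean of the two, and how even are they? The two members are about the same in the mean share of their change in bond order that the two breaking bonds have made, the share of its change in bond order that C2-N6 has made, the share of its change in bond order that C5-N1 has made and the synchronicity, all at the transition state.

Now I stay inside one member and set its two breaking bonds against each other. C5-N1 and C2-N6 are about equally far along at the transition state of the isopropyl member.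

I move on to the end of the step, where the diene and the nitrogen molecule stand apart. The reaction energy in electronic energy between the separate, relaxed molecules of the two sides at ωB97M-V/def2-TZVP//B3LYP-D3(BJ)/def2-SVP in the gas phase for the trifluoromethoxy member, -38.5 kcal/mol, is lower than that for the isopropyl member, -34.4 kcal/mol.

One question remains. How do the two barriers stand at the level that produced the geometries? The barrier in electronic energy above the reactant at its lowest located minimum at B3LYP-D3(BJ)/def2-SVP in the gas phase for the isopropyl member, 10.7 kcal/mol, is higher than that for the trifluoromethoxy member, 9.0 kcal/mol.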